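Which bonds have to be made and broken in `COC(OC)[C:6]([N-:4][N+:5]#[C:3]C)=[O:8]>>COC(OC)[c:6]1[n:4][n:5][c:3](C)[o:8]1`, and what stands at the atoms that carry them?

The step drawn here, read from left to right, is a ring closure of an N-acyl nitrile imine to a 1,3,4-oxadiazole.

The one bond to be made is C3-O8, and no bond is drawn as broken outright. The reactant is a neutral molecule with two formal charges: N5 carries the positive one and N4 the negative one. N5 is triply bonded to C3, which bears a methyl group, and singly bonded to N4. N4 is joined to the acyl carbon C6, which holds O8 as its carbonyl oxygen and carries a dimethoxymethyl group, whose carbon bears two methoxy groups and one hydrogen. C3-O8 closes the ring. In the same step, C3-N5 drops from a triple to a double bond, C6-O8 drops to a single bond, and N4-C6 rises to a double bond. The product carries no formal charge and has a five-membered ring of C3, N5, N4, C6 and O8.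

Every barrier is taken from the reactant at its lowest located minimum; no structure was relaxed in a solvent model: each such model acts on the gas-phase geometries as they are; one level serves throughout, B3LYP-D3(BJ)/def2-SVP, and the energies are electronic. For this step the calculation gives a barrier of 6.2 kcal/mol in the gas phase and of 6.9 kcal/mol in a conductor-like polarizable continuum model of toluene; the shift with the change of medium is +0.7 kcal/mol. Among the steps counted for the class, 134 in all, the shifts centre on a median of +0.8 kcal/mol, with eight of ten inside +0.3 kcal/mol to +1.0 kcal/mol; this step belongs to those counted and lies within that span. As for a further step of this class, its barrier in the gas phase plus 0.8 kcal/mol stands for the one in the conductor-like model of toluene, plus or minus 0.5 kcal/mol, the span's greatest distance from the median; no error of a continuum model is in that margin, only the spread of the shift; more than half of the median shift is margin here (0.5 kcal/mol of 0.8 kcal/mol): the direction carries to a further step, the size much less so. Taking this step as the case, 6.2 kcal/mol plus 0.8 kcal/mol is 7.0 kcal/mol, beside 6.9 kcal/mol computed in the conductor-like model of toluene; the two lie 0.1 kcal/mol apart, inside the margin; the barrier in the gas phase, left as it is, lies 0.7 kcal/mol from the value computed in the conductor-like model of toluene.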